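B: How high is the barrier to this step?

A: Take it as drawn: `c1c(C(=O)c2c(=O)c3ccccc3oc2CC)cc([c:4]([O-:6])c1Br)Br.CNC(=O)[CH2:1][Cl:3]>>C(NC)([CH2:1][O:6][c:4]1c(cc(cc1Br)C(=O)c1c(CC)oc2ccccc2c1=O)Br)=O.[Cl-:3]`.

B: Which bonds have to change?

A: Two. O6-C1 forms and C1-Cl3 breaks. The substrate carries its negative charge on O6, and on the product side Cl3 is chloride.

In kind, the step is a substitution of halide by an aryloxide.

B: What stands next to the reacting atoms?

A: O6 is bonded to C4, a ring carbon with a bromine-bearing carbon on each side. The ketone carbon stands on the ring carbon para to C4. C1 is a methylene carbon, bonded to Cl3 and to the amide carbonyl carbon of the chloroacetamide. The amide nitrogen bears a methyl group.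

B: Then the open questions concern C1. How long are the two bonds there at the transition state, and how far has each changed?

A: In the chloroacetamide we have a C1-Cl3 distance of 1.78 Å at the reactant end. The transition state shows O6-C1 at 1.90 Å and C1-Cl3 at 2.38 Å in the transition structure. The product has O6-C1 measuring 1.45 Å at the path's end.

B: And the bond orders at the saddle point?

A: For the bonds, GFN2-xTB supplied charges and Wiberg bond orders. The saddle point has O6-C1 with a bond order of 0.42 in the transition structure and C1-Cl3 with a bond order of 0.38.

B: C4-O6 is drawn as a single bond on both sides. What does the calculation make of it?

A: The saddle point has C4-O6 with a bond order of 1.31.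

B: Which partner gives electrons, and which receives them?

A: The substrate has given up charge at the saddle point, and the chloroacetamide has taken up charge at the transition state.

B: Now back to my question. How high is it?

A: For the energies, the measure is gas-phase free energy (low modes treated after Grimme, at 298 K and 1 atm), from the separated molecules, unless said otherwise. The origin of both energies and geometries is OrbMol v2, a neural network potential. For this step the calculation arrives at a barrier that comes to 25.8 kcal/mol. One starting conformer underlies the barrier.

B: And how do the two sides compare?

A: The step comes with a 24.6 kcal/mol reaction energy between the separated, relaxed molecules of both sides. The potential stands in for ωB97M-V/def2-TZVPD.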